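`C=CC(=O)[C@@H]1C[C@H:5]2[N:9]=[N:6][C@@H:7]1[CH:1]=[N:8]2`

C7 is a bridgehead carbon, and its neighbours are N6 of the azo unit, C1 of the imine unit and the ring carbon that bears the vinyl ketone group. C5, the other bridgehead, has N9 and N8 on it, and its third ring neighbour is a methylene carbon. So the side chain stands on the carbon next to C7, and that carbon is two bonds away from C5. The whole reaction as drawn is `C=CC(=O)[C@@H]1C[C@H:5]2[N:9]=[N:6][C@@H:7]1[CH:1]=[N:8]2>>C=CC(=O)[C@@H]1C[CH:5]=[N:8][CH:1]=[CH:7]1.[N:6]#[N:9]`.

The reactant is a bicycle with three two-atom bridges between its bridgeheads: the azo unit, the imine unit and the saturated carbon pair that holds the side chain. Any two of these bridges close a six-membered ring. Going across the arrow, the azo bridge leaves as dinitrogen. For that, C7-N6 and N9-C5 break, and N6-N9 rises to a triple bond in the same step. What stays behind is one six-membered ring, `C=CC(=O)[C@H]1[CH:7]=[CH:1][N:8]=[CH:5]C1`. In that ring C7-C1 rises to a double bond, C5-N8 rises to a double bond, and N8-C1 drops to a single bond. Nothing forms as drawn: these last bonds join atoms that are already bonded in the reactant. N8 keeps its two ring neighbours, C1 and C5, and its double bond passes from C1 to C5. C1 trades its double bond to N8 for one to C7. The vinyl ketone group is a spectator as drawn, with its carbonyl and its vinyl end the same on both sides of the arrow. In the product the side-chain carbon has the C7-C1 double bond on one side and the methylene carbon on the other.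

No structure was relaxed in a solvent: each number there rests on single points at the gas-phase geometries and is set against the gas phase; energies are electronic, at B3LYP-D3(BJ)/def2-SVP, the barrier counted from the minimum at the reactant end of the path; 0.5 kcal/mol or less counts as about the same. The calculation finds a barrier of 7.3 kcal/mol in the gas phase for this fragmentation. Acetonitrile raises the barrier by 1.9 kcal/mol in the conductor-like model and raises it by 2.4 kcal/mol in SMD. Toluene raises the barrier by 1.0 kcal/mol in the conductor-like model and raises it by 1.2 kcal/mol in SMD. Of the two solvents in the conductor-like model, acetonitrile gives the higher barrier, by 0.9 kcal/mol. C5 and C7 each give up one nitrogen neighbour. By charge is meant the IAO charge. The labelled atoms are the bridgehead carbons C5 and C7, the azo nitrogens N6 and N9, and the imine atoms C1 and N8; at them C7-N6 and N9-C5 break, N6-N9 rises to a triple bond, C7-C1 and C5-N8 rise to double bonds, and N8-C1 drops to a single bond. The labelled atoms bear about as much charge, whatever its sign, at the transition state as at the reactant end of the path. Of every 100 steps computed alike whose labelled atoms bear about as much charge, signs aside, at the transition state, acetonitrile in the conductor-like model lowers the barrier in 51, leaves it about the same in 33 and raises it in 16: this step is one of the 16 with the higher barrier; in SMD acetonitrile raises this step's barrier.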